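Take the two ethers as drawn, `[CH2:7]=[CH:2][CH2:9][O:1][c:10]1[cH:3][cH:4][c:5](S(C)(=O)=O)[cH:6][cH:13]1` and `[CH2:7]=[CH:2][CH2:9][O:1][c:10]1[cH:3][cH:4][c:5](SC)[cH:6][cH:13]1`. In each, O1 sits on the ring carbon C10 and carries an allyl chain, with C9 bonded to O1 and C7 at the alkene end. Next to C10 stands C3, which bears a hydrogen. What must happen here? C3-C7 forms and O1-C9 breaks, while C10-O1 rises to a double bond, C9-C2 rises to a double bond and C2-C7 drops to a single bond.

And what have you changed? One group, on C5, the ring carbon opposite C10: methylsulfonyl in one member, methylthio in the other. That group sits further off, on an atom that neither forms nor breaks a bond.

Now think as the forecaster did. The forecaster reasoned that the methylsulfonyl group would draw electron density from the ring and anchor the reactant. It reasoned that the methylthio group would donate through its lone pair and feed the emerging dienone. A strong acceptor at C5 should make that dienone less comfortable, and a donor there should ease it. The forecaster concluded that both effects would point the same way, with the methylthio member reaching its transition state more easily. The forecaster guessed a definite size for the gap as well.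

The level is ωB97M-V/def2-TZVP//B3LYP-D3(BJ)/def2-SVP in the gas phase and the energies are given in electronic energy, unless something else is named; a barrier is counted from the reactant at its lowest located minimum. Start with the ordering: the blind forecast that the methylthio member would have the lower barrier holds: the barrier in electronic energy above the reactant at its lowest located minimum at ωB97M-V/def2-TZVP//B3LYP-D3(BJ)/def2-SVP in the gas phase for the methylsulfonyl member, 40.7 kcal/mol, is higher than that for the methylthio member, 39.5 kcal/mol. The blind forecast of 1.5 kcal/mol for the gap by which the methylthio member would lie below the other, both barriers taken in electronic energy above the reactant at its lowest located minimum at ωB97M-V/def2-TZVP//B3LYP-D3(BJ)/def2-SVP in the gas phase, came out 0.3 kcal/mol too large, which counts as a hit.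

What does the one group do to the barrier, read from one member to the other? The barrier in electronic energy above the reactant at its lowest located minimum at ωB97M-V/def2-TZVP//B3LYP-D3(BJ)/def2-SVP in the gas phase of the methylthio member lies 1.2 kcal/mol below that of the methylsulfonyl member.

Now you look at the two transition states. C4 links C5 to C3. The bond to ask about next is C3-C7, and then O1-C9. By bond order is meant the Wiberg bond order in the IAO basis, at B3LYP-D3(BJ)/def2-SVP. The two members are about the same in the C3-C7 distance, the O1-C9 distance, the share of its change in bond order that C3-C7 has made and the share of its change in bond order that O1-C9 has made, all at the transition state.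

Inside each member, how do the two bonds stand to each other? At the transition state of the methylsulfonyl member, C3-C7 is less advanced than O1-C9, and O1-C9 is further along than C3-C7 at the transition state of the methylthio member. And where does the saddle point sit on the path? The transition state is central in both members.

Where does the step end? Each ether ends as a dienone, `[CH2:9]=[CH:2][CH2:7][C@H:3]1[CH:4]=[C:5](S(C)(=O)=O)[CH:6]=[CH:13][C:10]1=[O:1]` and `[CH2:9]=[CH:2][CH2:7][C@H:3]1[CH:4]=[C:5](SC)[CH:6]=[CH:13][C:10]1=[O:1]`, with C10 bearing the carbonyl oxygen and C3 bearing the new allyl chain. The reaction energy in electronic energy between the separate, relaxed molecules of the two sides at ωB97M-V/def2-TZVP//B3LYP-D3(BJ)/def2-SVP in the gas phase for the methylsulfonyl member, 10.7 kcal/mol, is higher than that for the methylthio member, 8.8 kcal/mol.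

Finally, you can set a second pair of barriers beside the first: the barrier in electronic energy above the reactant at its lowest located minimum at B3LYP-D3(BJ)/def2-SVP in the gas phase for the methylsulfonyl member, 34.9 kcal/mol, is higher than that for the methylthio member, 33.3 kcal/mol.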